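Which bonds have to be made and broken in `CC[C@:2]1(c2ccccn2)[CH2:1][C:5](=O)[O:8]1>>CC[C:2](c1ccccn1)=[CH2:1].O=[C:5]=[O:8]`? Two ring bonds break, C1-C5 and C2-O8. No bond forms between atoms that stand apart in the reactant: C1 and C2 are already joined, and O8 and C5 likewise. C1-C2 rises to a double bond, and O8-C5 rises to a double bond.

What kind of ring is this? It has four members, and read around it runs C2, C1, C5, O8 and back to C2. C5 is a carbonyl carbon, O8 is the ring oxygen bound to it, and C1 is a methylene group, so the ring holds an ester group closed on itself: a four-membered lactone. The two bonds that break lie opposite each other in this ring, and the two that stay lie opposite each other as well. All four ring bonds therefore have a part in the step.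

Where does each ring atom end up? One molecule goes in and two fragments come out. C1 and C2 leave as the double bond of an alkene, with C1 as its methylene end. C5 and O8 leave with the carbonyl oxygen as carbon dioxide.

What happens at the stereocentre? In the reactant C2 has four different neighbours: C1, O8, the ethyl group and a six-membered ring that holds one nitrogen. In the alkene C2 has three neighbours, and the stereocentre is gone.

Which parts of the molecule carry no label? The ethyl group and the six-membered ring, whose nitrogen stands next to the carbon bound to C2. None of their bonds is among those that change.

How high is the pass between these structures, and how does its height differ from one setting to another? No structure was relaxed in a solvent: each number there rests on single points at the gas-phase geometries and is set against the gas phase; energies are electronic, at B3LYP-D3(BJ)/def2-SVP, the barrier counted from the minimum at the reactant end of the path; 0.5 kcal/mol or less counts as about the same.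

The calculation finds a barrier of 32.8 kcal/mol in the gas phase.

With the conductor-like model, acetonitrile lowers the barrier by 4.9 kcal/mol; toluene lowers it by 2.5 kcal/mol. With SMD, acetonitrile lowers the barrier by 4.6 kcal/mol; toluene lowers it by 2.3 kcal/mol. The conductor-like model and SMD lie within 0.5 kcal/mol of each other in the barrier, for each solvent.

By charge is meant the IAO charge. The labelled atoms are the four ring atoms C1, C2, C5 and O8 as drawn, and at them C1-C5 and C2-O8 break while C1-C2 and O8-C5 each rise to a double bond. The labelled atoms bear 0.25 e more charge, whatever its sign, at the transition state than at the reactant end of the path. Of every 100 steps computed alike whose labelled atoms bear over 0.10 e more charge, signs aside, at the transition state, acetonitrile in the conductor-like model lowers the barrier in 64, leaves it about the same in 20 and raises it in 16: this step is one of the 64 with the lower barrier; in SMD acetonitrile lowers this step's barrier. B3LYP-D3(BJ)/def2-SVP puts this step's gas-phase barrier too low: on the same geometries ωB97M-V/def2-TZVP gives 40.1 kcal/mol.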